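In `CCC/[CH:7]=[S+:3]/[O-:9].C[C:8]#[C:4]Br>>CCC[C@@H:7]1[S:3][O:9][C:8](C)=[C:4]1Br` two bonds have to be made, C7-C4 and O9-C8, and two multiple bonds have to be reduced in order, C7-S3 and C4-C8. As drawn, from left to right, this step is a 1,3-dipolar cycloaddition of a sulfine (a thiocarbonyl oxide) to an alkyne.

What does the first molecule bring? The sulfine `CCC/[CH:7]=[S+:3]/[O-:9]` has a row of three atoms, C7, S3 and O9. C7 carries a propyl group and one hydrogen, and a double bond joins it to S3. S3 has the formal positive charge and O9 the formal negative charge, and a single bond joins them as drawn.

What does the second molecule bring? The alkyne `C[C:8]#[C:4]Br` offers two carbons, C8 and C4, joined by a triple bond. C8 carries a methyl group and C4 a bromine atom.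

Which end joins which? The labels pair C7, the carbon end of the sulfine, with C4, the carbon that bears bromine. O9, the oxygen end, goes to C8, the carbon that bears the methyl group.

What becomes of the multiple bonds? C7-S3 drops to a single bond, and C4-C8 drops to a double bond. Each atom keeps every neighbour it had in the reactants.

What is new in the product? The product `CCC[C@@H:7]1[S:3][O:9][C:8](C)=[C:4]1Br` has a five-membered ring, closed by the two new bonds and running through C7, S3, O9, C8 and C4. C7 now bears hydrogen, the propyl group, S3 and C4, and it is drawn as a stereocentre. C8 bears O9 and the methyl group, C4 bears the bromine atom, and C4-C8 is the double bond of the ring. The formal charges on S3 and O9 are gone.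

Both barriers are electronic energies in the gas phase, counted from the separated molecules, on geometries from B3LYP-D3(BJ)/def2-SVP. The barrier of this step: 18.4 kcal/mol at B3LYP/def2-SVP; 9.7 kcal/mol at B3LYP-D3(BJ)/def2-SVP; the move, -8.7 kcal/mol. Among the 511 steps of its class computed alike the median move is -8.9 kcal/mol; between -10.6 kcal/mol and -6.8 kcal/mol lie eight of ten: this step lies inside that span. In eight of ten or more of these steps the class's median, added to the barrier at B3LYP/def2-SVP, gave the barrier at B3LYP-D3(BJ)/def2-SVP to within 2.1 kcal/mol: on a next step of the class computed alike allow for that much. For this step the sum is 9.5 kcal/mol and the barrier at B3LYP-D3(BJ)/def2-SVP 9.7 kcal/mol: 0.2 kcal/mol apart, within the allowance. Oxidised sulfur needs a larger basis than def2-SVP. B3LYP-D3(BJ)/def2-SVP puts this step's barrier too low: on the same geometries ωB97M-V/def2-TZVP gives 19.9 kcal/mol.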